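`C[C:8](=O)[O:4]/[C:1](C)=[N:5]/c1ccncc1>>C[C:8](=O)[N:5](c1ccncc1)[C:1](C)=[O:4]`

`COC/[N:5]=[C:1](\C)[O:4][C:8](C)=O>>COC[N:5]([C:1](C)=[O:4])[C:8](C)=O`

Read from left to right, both reactions drawn here are of one class: each is a Mumm rearrangement.

In both reactions the reactant has the same core: C1 carries a methyl group, is double-bonded to N5 and single-bonded to O4, and O4 in turn bears an acetyl group whose carbonyl carbon is C8. N5 carries one further substituent, and that substituent is the sole difference between the two reactants. The bond changes are common to both members. The new bond N5-C8 forms and O4-C8 breaks. In the same step C1-O4 rises to a double bond and C1-N5 drops to a single bond. In the 4-pyridyl member the substituent is a six-membered pyridine ring, joined to N5 through the ring carbon opposite the ring nitrogen. In the methoxymethyl member it is a methylene carbon joined to N5 and bearing a methoxy group. The changed group thus sits directly on N5, an atom that gains a bond, and neither group is attached to C1, O4 or C8. Each product is an imide: N5 carries two acetyl groups, one built on C1 and O4, the other on C8, along with the substituent it had in the reactant.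

One set of geometries, from B3LYP-D3(BJ)/def2-SVP, serves both levels; gaps of 1.0 kcal/mol or less are left uncalled; the zero of both barriers is the reactant at its lowest located minimum; the kind of energy and the medium stay the same throughout: electronic energy, in the gas phase. The 4-pyridyl member comes to a barrier of 19.2 kcal/mol at B3LYP/def2-SVP, the methoxymethyl member to one of 16.7 kcal/mol; the methoxymethyl member's is the lower by 2.5 kcal/mol. At B3LYP-D3(BJ)/def2-SVP one finds a barrier of 18.1 kcal/mol for the 4-pyridyl member and of 16.4 kcal/mol for the methoxymethyl member: the methoxymethyl member has the lower one, by 1.7 kcal/mol. With the change of level the 4-pyridyl member's barrier moves by -1.1 kcal/mol and the methoxymethyl member's by -0.3 kcal/mol; taken as the methoxymethyl member's barrier less the 4-pyridyl member's, the gap is -2.5 kcal/mol at B3LYP/def2-SVP and -1.7 kcal/mol at B3LYP-D3(BJ)/def2-SVP, a move of 0.8 kcal/mol. Over 136 counted pairs, made of 109 reactions of this class, 1.3 kcal/mol is the median size of a barrier's move and 0.6 kcal/mol that of a gap's; eight of ten gaps move by 1.4 kcal/mol or less; 92 of the pairs have a gap that is called at B3LYP/def2-SVP: at B3LYP-D3(BJ)/def2-SVP the order is kept in 67 of these, turned round in none and too close to call in 25; this pair is one of those counted. Where a further pair of the class comes in, the gap at B3LYP-D3(BJ)/def2-SVP is estimated as the gap at B3LYP/def2-SVP, plus or minus 1.4 kcal/mol in eight cases of ten; the barriers themselves move at least twice as far: 1.3 kcal/mol in the median against 0.6 kcal/mol; what is counted is how the change of level carries through a pair, not the error of either level. The gap of this pair moves by 0.8 kcal/mol, which lies within the 1.4 kcal/mol of eight in ten; the methoxymethyl member has the lower barrier at B3LYP/def2-SVP and at B3LYP-D3(BJ)/def2-SVP alike: the order holds.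

How often such an estimate holds was counted on some computed cases of the class; for further cases it may hold less often.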